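`C1CC1[C:6]([CH:8]=[CH2:4])=[CH2:5].O=C[C:9](F)=[CH2:2]`

A cyclopropyl group sits on C6, and a formyl group and a fluorine sit on C9, in `C1CC1[C:6]([CH:8]=[CH2:4])=[CH2:5].O=C[C:9](F)=[CH2:2]>>O=C[C@@:9]1(F)[CH2:4][CH:8]=[C:6](C2CC2)[CH2:5][CH2:2]1`. C6 is bonded to C5 by a double bond and to C8 by a single bond, and C8 is double-bonded to C4. C9 is double-bonded to the methylene carbon C2. The new bonds are C4-C9 and C5-C2, and they close the six-membered carbon ring of `O=C[C@@:9]1(F)[CH2:4][CH:8]=[C:6](C2CC2)[CH2:5][CH2:2]1`. C8-C6 rises to a double bond, while C4-C8, C6-C5 and C9-C2 each drop to a single bond. The step drawn here, read from left to right, is a Diels-Alder reaction. The path treated here is endo, with the formyl group s-cis to the C9-C2 double bond.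

One would expect the cyclopropyl group on C6 to raise the frontier orbital of the diene. The aldehyde group on C9 should lower the empty orbital of the dienophile. The forecaster judged this pairing favourable. The fluorine on C9 should activate the dienophile further, but it would also hinder bonding at that carbon. The forecaster inferred a figure for the barrier from these effects. The forecaster reasoned that turning two pi bonds into two sigma bonds should make the reaction strongly exothermic.

The first question is how high the saddle point stands. Here the level is ωB97M-V/def2-TZVP//B3LYP-D3(BJ)/def2-SVP in the gas phase, energies are told in electronic energy and a barrier is measured from the separated molecules, save where something else is named. The calculation finds a barrier of 14.9 kcal/mol at ωB97M-V/def2-TZVP//B3LYP-D3(BJ)/def2-SVP in the gas phase, in electronic energy, above the separated molecules. The blind forecast of 17.5 kcal/mol for the barrier in electronic energy above the separated molecules at ωB97M-V/def2-TZVP//B3LYP-D3(BJ)/def2-SVP in the gas phase was 2.6 kcal/mol too high.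

A second question concerns where the count begins. The same saddle point then stands at a barrier of 17.4 kcal/mol at ωB97M-V/def2-TZVP//B3LYP-D3(BJ)/def2-SVP in the gas phase, in electronic energy, above the complex of the two partners. Counted from the complex of the two partners the barrier in electronic energy at B3LYP-D3(BJ)/def2-SVP in the gas phase is 4.9 kcal/mol higher than counted from the separated molecules. Keep basis-set superposition in mind: with a double-zeta basis, partners that sit close use each other's basis functions, so the complex and the saddle point both come out a few kcal/mol too low relative to the separated molecules.

The next question concerns the method, with the structures held fixed. On the geometries optimised at B3LYP-D3(BJ)/def2-SVP, the saddle point's and those of the minima on both sides, the barrier in electronic energy above the separated molecules in the gas phase comes to 5.4 kcal/mol at B3LYP-D3(BJ)/def2-SVP, 10.6 kcal/mol at ωB97X-D/def2-SVP, 14.5 kcal/mol at ωB97X-D/def2-TZVP and 14.9 kcal/mol at ωB97M-V/def2-TZVP. Set against the geometry's own level, going from B3LYP-D3(BJ)/def2-SVP to ωB97X-D/def2-SVP//B3LYP-D3(BJ)/def2-SVP, in electronic energy in the gas phase, raises the barrier, counted from the separated molecules, by 5.2 kcal/mol. In a second comparison, going from B3LYP-D3(BJ)/def2-SVP to ωB97X-D/def2-TZVP//B3LYP-D3(BJ)/def2-SVP, in electronic energy in the gas phase, raises the barrier, counted from the separated molecules, by 9.1 kcal/mol.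

What remains is where the step leads, the ring product. The step has a reaction energy of -43.6 kcal/mol at ωB97M-V/def2-TZVP//B3LYP-D3(BJ)/def2-SVP in the gas phase, in electronic energy, between the minima at the two ends of the path. It also has a reaction energy of -39.7 kcal/mol at B3LYP-D3(BJ)/def2-SVP in the gas phase, in electronic energy, between the minima at the two ends of the path. The calculation adds a reaction energy of -49.2 kcal/mol at ωB97M-V/def2-TZVP//B3LYP-D3(BJ)/def2-SVP in the gas phase, in electronic energy, between the separate, relaxed molecules of the two sides. As to the whole step, the blind forecast of -40.0 kcal/mol for the reaction energy in electronic energy between the separate, relaxed molecules of the two sides at ωB97M-V/def2-TZVP//B3LYP-D3(BJ)/def2-SVP in the gas phase was 9.2 kcal/mol too high.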